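`CO[c:9]1[cH:1][cH:8]o[cH:2]1.C[CH:5]=[O:7]>>CO[C:9]1=[CH:1][C@@H:8]2O[C@H:2]1[C@@H:5](C)[O:7]2`

`CO[c:9]1[cH:1][cH:8]o[cH:2]1.COC(=O)[CH:5]=[O:7]>>COC(=O)[C@@H:5]1[C@@H:2]2O[C@@H:8]([CH:1]=[C:9]2OC)[O:7]1`

The two reactions drawn here belong to one class: read from left to right, each is a hetero-Diels-Alder reaction of a diene with a heterodienophile.

Same in both: the diene, a furan with a methoxy group on C9. Going round its five-membered ring: the ring oxygen, C2, C9, C1, C8, then back to the oxygen. The heterodienophile in each case is an aldehyde, with C5 double-bonded to O7. In the methyl member that aldehyde is acetaldehyde; in the methoxycarbonyl member it is methyl glyoxylate. Two bonds form, alike in both reactions: C2-C5 and C8-O7. No bond breaks outright. C5-O7 drops to a single bond, C2-C9 and C1-C8 each drop to a single bond, and C9-C1 rises to a double bond. The one thing changed is the group on C5, methyl in one member and methoxycarbonyl in the other. It sits directly on a reacting atom: C5 is the carbon that takes the new bond to C2. The carbonyl of the ester group has no part in the drawn bond changes. Products: bridged bicycles with one skeleton. C2 and C8 are the bridgeheads, linked by the old ring oxygen, by C5-O7 and by C9-C1. The methoxy group stays on C9, and C5 keeps its group.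

At 1.0 kcal/mol or less a gap counts as too close to call; the two barriers have the same kind of zero: the separated molecules; both media use one set of geometries, optimised in the gas phase; electronic energy and the level B3LYP-D3(BJ)/def2-SVP apply to every barrier here. In the gas phase one finds a barrier of 19.4 kcal/mol for the methyl member and of 12.5 kcal/mol for the methoxycarbonyl member; between the two lies a gap of 6.9 kcal/mol, the methoxycarbonyl member being the lower. The methyl member's barrier stands at 19.0 kcal/mol and the methoxycarbonyl member's at 10.6 kcal/mol in a conductor-like polarizable continuum model of acetonitrile: the methoxycarbonyl member has the lower barrier, by 8.4 kcal/mol. The change from the gas phase to the conductor-like model of acetonitrile moves the methyl member's barrier by -0.4 kcal/mol and the methoxycarbonyl member's by -1.9 kcal/mol: the gap (the methoxycarbonyl member's barrier less the methyl member's) goes from -6.9 kcal/mol to -8.4 kcal/mol and so moves by 1.5 kcal/mol. For the 501 pairs counted in this class, which 513 reactions make up, the sizes of the moves have these medians: 0.9 kcal/mol for a barrier, 0.6 kcal/mol for a gap; for eight of ten gaps the move is 1.3 kcal/mol or less; the order that is called in the gas phase, in 350 pairs, stands in the conductor-like model of acetonitrile in 322, is turned round in none and is too close to call in 28; the count takes in this pair too. When a further pair of the class is taken up, the gap in the gas phase carries over to the conductor-like model of acetonitrile as it is, within 1.3 kcal/mol in eight cases of ten; the barriers themselves move somewhat further: 0.9 kcal/mol in the median against 0.6 kcal/mol, less than twice as far; what is counted is what the change of medium does to a pair's gap, not the error of the continuum model. This pair's own move of the gap, 1.5 kcal/mol, lies beyond the 1.3 kcal/mol that covers eight cases of ten; the pair's order holds: the methoxycarbonyl member has the lower barrier in the gas phase and in the conductor-like model of acetonitrile.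

How often such an estimate holds was counted on some computed cases of the class; for further cases it may hold less often.

The members are compared by their exo transition states, and the endo ones are left out.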